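Start with the drawings, and look at what sits on the reacting atoms. The diene is `C[C:1]1=[CH:6][CH:9]=[CH:7]C1`, a five-membered ring with a methyl group on C1 and only hydrogen on C7. The partner is an aldehyde, `C[CH:5]=[O:3]` in the methyl member and `FC(F)(F)[CH:5]=[O:3]` in the trifluoromethyl member. Which bonds must appear? C1-C5 forms and C7-O3 forms, and the product `C[C@H]1O[C@@H]2C=C[C@@]1(C)C2` or `C[C@]12C=C[C@H](C1)O[C@@H]2C(F)(F)F` is a bicycle with an oxygen bridge atom. In both members the reacting atoms make a ring of six atoms at the transition state, and the approach is exo.

Where does the one change sit? The varied group stands directly on C5, an atom that receives a new bond, and it is one atom away from O3.

What would you say before seeing any number? The forecaster reasoned that three fluorine atoms next to the carbonyl group would pull electron density away from the carbonyl carbon. It reasoned that this would bring down the empty orbital of the carbonyl group, and that the diene should then donate into it more strongly. The forecaster thought the methyl group would feed the carbonyl group weakly and would leave it a poorer acceptor. It expected the size of the two groups to matter little. The forecaster concluded that the trifluoromethyl member would have the lower barrier by a clear margin.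

A word on conventions: unless something else is named, an energy here is an electronic energy at ωB97M-V/def2-TZVP on geometries from B3LYP-D3(BJ)/def2-SVP in the gas phase, and a barrier is counted from the separated molecules. On the direction of the effect, the blind forecast that the trifluoromethyl member would have the lower barrier holds: the barrier in electronic energy above the separated molecules at ωB97M-V/def2-TZVP//B3LYP-D3(BJ)/def2-SVP in the gas phase for the trifluoromethyl member, 13.9 kcal/mol, is lower than that for the methyl member, 23.6 kcal/mol. The barrier in electronic energy above the separated molecules at ωB97M-V/def2-TZVP//B3LYP-D3(BJ)/def2-SVP in the gas phase of the trifluoromethyl member lies 9.7 kcal/mol below that of the methyl member. As to the size of that gap, the blind forecast of 8.0 kcal/mol for the gap by which the trifluoromethyl member would lie below the other, both barriers taken in electronic energy above the separated molecules at ωB97M-V/def2-TZVP//B3LYP-D3(BJ)/def2-SVP in the gas phase, came out 1.7 kcal/mol too small, which counts as a hit.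

Now look at the two transition states themselves. How far have the new bonds come? Keep in mind that the bond orders are of Wiberg's kind, in the IAO basis, at B3LYP-D3(BJ)/def2-SVP. In the optimised structures the two members are about the same in the mean share of their change in bond order that the two forming bonds have made, the share of its change in bond order that C1-C5 has made, the share of its change in bond order that C7-O3 has made and the synchronicity, all at the transition state. As for the place on the path, the transition state is central in both members.

Where does each step end? For the products, the reaction energy in electronic energy between the separate, relaxed molecules of the two sides at ωB97M-V/def2-TZVP//B3LYP-D3(BJ)/def2-SVP in the gas phase for the trifluoromethyl member, -20.4 kcal/mol, is lower than that for the methyl member, -10.4 kcal/mol.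

And what do you find at the level of the geometries? There the barrier in electronic energy above the separated molecules at B3LYP-D3(BJ)/def2-SVP in the gas phase for the trifluoromethyl member, 8.6 kcal/mol, is lower than that for the methyl member, 20.1 kcal/mol.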